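Start with the drawing: `F[C:3][Cl:8].C[SiH:5](C)c1ccc([N+](=O)[O-])cc1>>C[Si:5](C)(c1ccc([N+](=O)[O-])cc1)[C@@H:3](F)[Cl:8]`. C3 carries a fluorine and Cl8 and nothing else, so it has two substituents and no hydrogen. Si5 carries two methyl groups, a benzene ring with a nitro group para to the silicon, and H5. Partner A is `F[C:3][Cl:8]`, which bears C3 and Cl8, and partner B is `C[SiH:5](C)c1ccc([N+](=O)[O-])cc1`, which bears H5 and Si5. The step drawn here, read from left to right, is an insertion of a singlet carbene into the Si-H bond of a hydrosilane.

Comparing the two sides tells me what has to happen. Two bonds form, C3-Si5 and C3-H5, and one breaks, Si5-H5. Si5 keeps its two methyl groups and its ring, and C3 keeps its fluorine and Cl8. The product carbon carries four different groups: silicon, fluorine, chlorine and hydrogen. The drawing leaves the timing open. Does C3 take up silicon and hydrogen in one stretch of the path, or is there an intermediate on the way? Which partner hands electrons to the other? Where between reactants and product does the transition state stand? And what does the whole thing cost?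

A note on terms: by bond order is meant the Wiberg bond order in the IAO basis, by charge the IAO charge, at B3LYP-D3(BJ)/def2-SVP.

Take the geometry of the transition state. The optimised structure has 2.27 Å for C3-Si5 and 1.76 Å for C3-H5 and 1.56 Å for Si5-H5 at the transition state. For reference, the path opens with Si5-H5 measuring 1.49 Å at the reactant end of the path, and it closes with C3-Si5 measuring 1.92 Å at the product end of the path and C3-H5 measuring 1.10 Å.

How far has each bond come? Look at the two new bonds on C3: the bond order of C3-Si5 at the transition state, 0.36, and that of C3-H5, 0.31, are about the same. Over on silicon, the old bond shows an Si5-H5 bond order of 0.60 at the transition state. The C3-Cl8 bond is drawn single on both sides, and the saddle point gives it a C3-Cl8 bond order of 1.13. As a share of the whole change, C3-Si5 has covered 42% of the way to its product bond order, C3-H5 has covered 34% of the way to its product bond order, and Si5-H5 has covered 35% of the way to its product bond order. At the transition state, Si5-H5 and C3-H5 are about equally far along. On average the three forming and breaking bonds stand at 37% of their change in bond order at the transition state, and the calculation gives a synchronicity of 0.93 at the transition state. As for the place on the road, the transition state is early, and the path has a single stage.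

Now the electrons. Between the partners, charge does move: partner A has taken up 0.16 e of charge at the transition state, and partner B has given up 0.16 e of charge at the transition state. The atom in transit is worth a look: the path opens with H5 with a charge of -0.15 e at the reactant end of the path, and the saddle point has H5 with a charge of -0.07 e at the transition state.

Last, the cost. The level is PBE0-D3(BJ)/def2-SVP//B3LYP-D3(BJ)/def2-SVP in the gas phase, the energies are given in electronic energy and a barrier is counted from the complex of the two partners, unless something else is named. To get over the top, the two partners have to clear a 5.5 kcal/mol barrier at PBE0-D3(BJ)/def2-SVP//B3LYP-D3(BJ)/def2-SVP in the gas phase, in electronic energy, above the complex of the two partners. The step ends with a reaction energy of -72.8 kcal/mol at PBE0-D3(BJ)/def2-SVP//B3LYP-D3(BJ)/def2-SVP in the gas phase, in electronic energy, between the minima at the two ends of the path.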